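`c1c(cccc1-n1[c:3]([CH3:7])[c:5]([cH:2]c(C(NCc2ccc(cc2)S(=O)(=O)C)=O)c1=O)-[c:1]1[c:8](no[c:9]1[CH3:4])[CH3:10])Cl`

The groups beside the bond C1-C5 are the first thing to read in this structure: `c1c(cccc1-n1[c:3]([CH3:7])[c:5]([cH:2]c(C(NCc2ccc(cc2)S(=O)(=O)C)=O)c1=O)-[c:1]1[c:8](no[c:9]1[CH3:4])[CH3:10])Cl` Next to the axis, C8 bears a methyl group, C9 bears a methyl group, C3 bears a methyl group and C2 bears a hydrogen. The bond C1-C5 is the moving part, and it joins a five-membered isoxazole ring, through C1, to a six-membered pyridone ring, through C5. Away from this bond, the pyridone nitrogen carries a chlorophenyl ring, and the ring carbon beside C2 carries an amide leading to a benzyl group with a methylsulfonyl substituent. The motion is a biaryl-type turn through the plane. Going through the plane brings C8 past C2 and C9 past C3. The origin of both geometries and energies is OrbMol v2, a neural network potential.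

The forecaster, working from the drawing alone, reasoned that methyl groups beside the bond on both rings would hold the rings far from coplanar, with conjugation across the bond too weak to compete with the clash. The hydrogen on C2 was judged to permit a small departure from perpendicular at the start. In the flat form, the forecaster saw the C9 methyl pressing against the C3 methyl as the dominant cost, with the C8 methyl against the hydrogen on C2 adding a smaller one. The five-membered ring was taken to splay its outer bonds away from the partner ring, especially at C9 beside the ring oxygen, which softened the contact relative to a pair of six-membered rings. This passage was therefore judged the easier of the flat routes, since the wider-splayed methyl met the bulkier neighbour. At the transition state, the forecaster pictured the C1-C5 bond lengthening, both rings bending out of plane and the methyl hydrogens interleaving, with a little help from conjugation. On these grounds the forecaster committed to a moderate barrier.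

The calculation followed the turn from the starting minimum across the top to an end drawn like the start, with no bond formed or broken along the path. Barriers count from the starting minimum, as gas-phase electronic energy. The turn carries a barrier of 15.7 kcal/mol. One initial conformer underlies the barrier. On the barrier the forecaster gave 13.0 kcal/mol, which is 2.7 kcal/mol too low. The end lies at 0.0 kcal/mol against the start, which counts as level. The potential imitates ωB97M-V/def2-TZVPD.

The geometry along the path is read at the outset, the top and the finish. At the top the twist of one ring against the other comes to 6°; it is about 60° at the outset and about 60° at the finish. For the twist at the start the forecast was 78°, about 18° too wide. The dihedral angle C8-C1-C5-C3 measures 172° at the top. On the edge where C8 faces C2, the closest contact at the top is H10···H2 at 1.93 Å, and at the top, where C9 meets C3, H4···H7 is down to 1.99 Å. At the outset C1-C5 is 1.47 Å, at the top 1.50 Å, at the finish 1.47 Å, and at the outset the angle C1-C5-C3 is 123°, at the top 128°, at the finish 123°. The passage with C8 facing C3 was not computed.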